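`C[C:4]#[N+:1][C-:6](C)[C:9](C)=[O:8]>>C[c:4]1[n:1][c:6](C)[c:9](C)[o:8]1`

`CC(C)[C-:6]([N+:1]#[C:4]C)[C:9](C)=[O:8]>>CC(C)[c:6]1[n:1][c:4](C)[o:8][c:9]1C`

One class holds both reactions shown: taken from left to right as drawn, either one is a ring closure of a C-acyl nitrile ylide to an oxazole.

The same five atoms take part in the methyl member and in the isopropyl member: N1, C4, C6, C9 and O8. On the left-hand side of each reaction they form an open chain. C4 carries a methyl group and is joined by a triple bond to N1, which bears a formal positive charge. N1 is bonded to C6, which bears a formal negative charge. C6 is bonded to C9, and C9 carries a methyl group and a double bond to O8. On the right-hand side stands an oxazole with no formal charges, a five-membered ring of O8, C4, N1, C6 and C9. The new bond is C4-O8, which closes the ring. No pair of atoms bonded on the left-hand side is parted on the right-hand side. C4-N1 drops from a triple to a double bond, C9-O8 drops to a single bond, and C6-C9 rises to a double bond. The one group that is changed stands on C6: a methyl group in the methyl member, an isopropyl group in the isopropyl member. On both sides it sits directly on an atom whose bond to C9 changes, and in the ring C6 lies between N1 and C9.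

What is compared throughout is the reaction energy at B3LYP-D3(BJ)/def2-SVP in the gas phase; one definition serves both members: right-hand side less left-hand side, taken between the reactant and the product, each at its lowest located minimum; lower means further towards the negative; at 1.0 kcal/mol or less apart, two reaction energies are too close to call; the structures of reactants and products were optimised once, at B3LYP-D3(BJ)/def2-SVP, and their harmonic frequencies come from that level too; in the free energies the temperature is 298.15 K and each molecule is an ideal gas at 1 atm. The reaction energies in electronic energy are -44.0 kcal/mol (the methyl member) and -41.8 kcal/mol (the isopropyl member): the methyl member is lower in reaction energy by 2.2 kcal/mol. The methyl member's reaction energy in free energy amounts to -39.6 kcal/mol, the isopropyl member's to -37.8 kcal/mol, so that the methyl member lies 1.8 kcal/mol lower. Subtracting the methyl member's reaction energy from the isopropyl member's gives the energy of a formal exchange: the isopropyl member's reaction forwards, the methyl member's backwards. On going from electronic energy to free energy the reaction energy of the methyl member shifts by +4.4 kcal/mol, the one of the isopropyl member by +4.0 kcal/mol; that takes the difference from +2.2 kcal/mol to +1.8 kcal/mol: a change of 0.4 kcal/mol. For this class the count runs over 40 pairs, which draw on 41 reactions: 0.7 kcal/mol is the median size of a difference's change, 4.3 kcal/mol that of a reaction energy's shift; in eight pairs out of ten the change is 1.2 kcal/mol or less; ranking is possible in electronic energy for 29 pairs: in free energy the ranking comes out the same in 23, opposite in none, too close to call in 6; the pairs counted for the class include this pair. In the case of one more pair from this class, no correction is applied: the difference in electronic energy is taken over in free energy, and eight times out of ten that misses by 1.2 kcal/mol or less; of the 29 ranked pairs the ranking survives in 23; one reaction energy alone shifts by 4.3 kcal/mol in the median, at least double the 0.7 kcal/mol of a difference; the 1.2 kcal/mol reflects how the differences scatter, not how accurate the harmonic treatment is. This pair: a change of 0.4 kcal/mol in the difference, within the 1.2 kcal/mol that covers eight pairs in ten; the methyl member stays the lower member, in electronic energy and in free energy.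

How often such an estimate holds was counted on some computed cases of the class; for further cases it may hold less often.

With the geometries unchanged, a better level, ωB97M-V/def2-TZVP, gives electronic reaction energies of -52.3 kcal/mol for the methyl member and -50.8 kcal/mol for the isopropyl member.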